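Which groups sit on the atoms that react? The drawing has to answer that: `CC[C:5](C)=[N+:2]=[N-:1].c1cc([C:9]#[CH:7])ccn1>>CC[C@@:5]1(C)[N:2]=[N:1][CH:7]=[C:9]1c1ccncc1`. C5 carries a methyl and an ethyl group and is bonded to N2, which is bonded to the end nitrogen N1. C9 carries the pyridine ring, joined through the ring carbon opposite the ring nitrogen, and is triple-bonded to C7, which bears one hydrogen.

As drawn, from left to right, this step is a 1,3-dipolar cycloaddition of a diazo compound to an alkyne. What must change? Two bonds form, C5-C9 and N1-C7. C5-N2 drops to a single bond. C9-C7 is drawn triple on the reactant side and double on the product side. The product holds a five-membered ring of C5, N2, N1, C7 and C9.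

The saddle point and the minima on both sides were optimised at B3LYP-D3(BJ)/def2-SVP, and every other level here is a single point on those geometries. At the saddle point the reacting atoms form a ring of five atoms. Two things remain open. How high is the barrier at the level of the optimisation? And what does each of the other levels give for it?

What follows is electronic energy at B3LYP-D3(BJ)/def2-SVP in the gas phase, with each barrier counted from the separated molecules, wherever nothing else is named. The optimisation itself yields a barrier of 6.8 kcal/mol above the separated molecules, in electronic energy at B3LYP-D3(BJ)/def2-SVP in the gas phase. What happens if the functional is kept and the basis set is changed? That single point gives a barrier of 9.2 kcal/mol above the separated molecules, in electronic energy at B3LYP-D3(BJ)/def2-TZVP//B3LYP-D3(BJ)/def2-SVP in the gas phase. And what of B3LYP/6-31G(d)? Its single point returns a barrier of 14.9 kcal/mol above the separated molecules, in electronic energy at B3LYP/6-31G(d)//B3LYP-D3(BJ)/def2-SVP in the gas phase. A different functional with that same basis set comes to a barrier of 9.0 kcal/mol above the separated molecules, in electronic energy at M06-2X/6-31G(d)//B3LYP-D3(BJ)/def2-SVP in the gas phase. The last level to question has a functional and a basis set of its own, and it delivers a barrier of 9.9 kcal/mol above the separated molecules, in electronic energy at ωB97X-D/6-311+G(d,p)//B3LYP-D3(BJ)/def2-SVP in the gas phase.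

A sceptic also asks about the two ends of the step: what separates the product from the starting molecules? The optimised minima carry a -57.2 kcal/mol reaction energy between the separate, relaxed molecules of the two sides, in electronic energy at B3LYP-D3(BJ)/def2-SVP in the gas phase. In the order used for the barriers, the single points give a -52.0 kcal/mol reaction energy between the separate, relaxed molecules of the two sides, in electronic energy at B3LYP-D3(BJ)/def2-TZVP//B3LYP-D3(BJ)/def2-SVP in the gas phase and a -50.8 kcal/mol reaction energy between the separate, relaxed molecules of the two sides, in electronic energy at B3LYP/6-31G(d)//B3LYP-D3(BJ)/def2-SVP in the gas phase. The remaining two give a -62.4 kcal/mol reaction energy between the separate, relaxed molecules of the two sides, in electronic energy at M06-2X/6-31G(d)//B3LYP-D3(BJ)/def2-SVP in the gas phase and a -61.0 kcal/mol reaction energy between the separate, relaxed molecules of the two sides, in electronic energy at ωB97X-D/6-311+G(d,p)//B3LYP-D3(BJ)/def2-SVP in the gas phase.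

How large is each departure of the barrier from the level of the optimisation? For the change of basis set within one functional, in electronic energy in the gas phase, the change from B3LYP-D3(BJ)/def2-SVP to B3LYP-D3(BJ)/def2-TZVP//B3LYP-D3(BJ)/def2-SVP raises the barrier, counted from the separated molecules, by 2.4 kcal/mol. For the next level in the sequence, in electronic energy in the gas phase, the change from B3LYP-D3(BJ)/def2-SVP to B3LYP/6-31G(d)//B3LYP-D3(BJ)/def2-SVP raises the barrier, counted from the separated molecules, by 8.1 kcal/mol. Then, in electronic energy in the gas phase, the change from B3LYP-D3(BJ)/def2-SVP to M06-2X/6-31G(d)//B3LYP-D3(BJ)/def2-SVP raises the barrier, counted from the separated molecules, by 2.2 kcal/mol. And for the last of the four, in electronic energy in the gas phase, the change from B3LYP-D3(BJ)/def2-SVP to ωB97X-D/6-311+G(d,p)//B3LYP-D3(BJ)/def2-SVP raises the barrier, counted from the separated molecules, by 3.1 kcal/mol.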